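Let us begin with what the drawing gives us. The reactant is `CC(C)C[C@@H:4]([CH:3]=[CH2:8])[O:6][C:5]#[N:2]`. C4 carries an isobutyl group, the vinyl group made of C3 and C8, and O6. O6 in turn carries the cyano group, with C5 triple-bonded to N2. So N2 and C8 stand at the two ends of a chain of six atoms: N2, C5, O6, C4, C3, C8.

Now we write the change out in full: `CC(C)C[C@@H:4]([CH:3]=[CH2:8])[O:6][C:5]#[N:2]>>CC(C)C/[CH:4]=[CH:3]\[CH2:8][N:2]=[C:5]=[O:6]`. Across that chain, N2-C8 forms and O6-C4 breaks. C5-O6 rises to a double bond and C4-C3 rises to a double bond, while C3-C8 drops to a single bond and N2-C5 drops to a double bond. On either path the reacting atoms form a ring of six atoms at the transition state.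

So where is the fork? Both paths change the same bonds, and we tell them apart by the geometry of the new double bond C4-C3. One path ends in the Z-alkene `CC(C)C/C=C\CN=C=O`, the other in the E-alkene `CC(C)C/C=C/CN=C=O`.

Here we bring in a blind forecast made from the structures. The forecaster pictured a chair-like ring on both paths. The forecaster reasoned that the isobutyl group on C4 would sit pseudo-equatorial on the way to the E-alkene. That placement should keep the group pointing away from the ring. The forecaster expected that the Z-alkene would need a pseudo-axial group over the ring, close to the C8 hydrogens and the cyanate unit. The forecaster thought that the branch in the isobutyl group would add to that penalty. The forecaster reasoned that the long, nearly linear cyanate portion would soften it. The forecaster expected that the E-alkene path would have the lower barrier. The forecaster judged that the gap would have the size of an equatorial-axial preference for a primary alkyl branch in such a chair.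

Unless something else is named, an energy here is an electronic energy at ωB97M-V/def2-TZVP on geometries from B3LYP-D3(BJ)/def2-SVP in the gas phase, and a barrier is counted from the reactant at its lowest located minimum. On the two barriers, the blind forecast that the E-alkene path would have the lower barrier holds: the barrier in electronic energy above the reactant at its lowest located minimum at ωB97M-V/def2-TZVP//B3LYP-D3(BJ)/def2-SVP in the gas phase on the Z-alkene path, 20.2 kcal/mol, is higher than that on the E-alkene path, 18.1 kcal/mol. The blind forecast of 2.2 kcal/mol for the gap by which the E-alkene path would lie below the other, both barriers taken in electronic energy above the reactant at its lowest located minimum at ωB97M-V/def2-TZVP//B3LYP-D3(BJ)/def2-SVP in the gas phase, came out 0.1 kcal/mol too large, which counts as a hit.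

The E-alkene path is favoured over the Z-alkene path, of the paths computed. In the calculation, the barrier in electronic energy above the reactant at its lowest located minimum at ωB97M-V/def2-TZVP//B3LYP-D3(BJ)/def2-SVP in the gas phase of the E-alkene path lies 2.1 kcal/mol below that of the Z-alkene path.

What do the two saddle points look like? We go to the top of each path and ask how far the bond that forms and the bond that breaks have come. The charges are IAO charges and the bond orders are of Wiberg's kind, in the IAO basis, at B3LYP-D3(BJ)/def2-SVP. As for the place of the saddle points along the way, the transition state is early in both paths.

We take the Z-alkene saddle point and set the bond that forms beside the bond that breaks: at the Z-alkene transition state, N2-C8 is less advanced than O6-C4. On the other side of the fork, at the E-alkene transition state, O6-C4 is further along than N2-C8. Now we hold the two structures side by side, atom by atom: the two paths are about the same in the share of its change in bond order that N2-C8 has made, the share of its change in bond order that O6-C4 has made, the charge on N2, the charge on O6, the charge on C4 and the charge on C8, all at the transition state.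

Beyond the saddle points lie the two products, and the reaction energy in electronic energy between the separate, relaxed molecules of the two sides at ωB97M-V/def2-TZVP//B3LYP-D3(BJ)/def2-SVP in the gas phase on the Z-alkene path, -24.0 kcal/mol, is higher than that on the E-alkene path, -25.1 kcal/mol. A second pair of barriers stands beside the first: the barrier in electronic energy above the reactant at its lowest located minimum at B3LYP-D3(BJ)/def2-SVP in the gas phase on the Z-alkene path, 15.1 kcal/mol, is higher than that on the E-alkene path, 13.3 kcal/mol.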